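Two new bonds have to be made in `CC[N+:8](=[CH2:2])[O-:9].CC(C)(Br)[CH:3]=[O:4]>>CC[N:8]1[CH2:2][O:4][C@H:3](C(C)(C)Br)[O:9]1`: C2-O4 forms and O9-C3 forms. No bond is drawn as cut outright, but C2-N8 drops to a single bond and O4-C3 drops to a single bond. On the left, N8 carries the ethyl group and a formal positive charge, C2 is the methylene end of the double bond to N8, and O9 carries a formal negative charge. In the aldehyde partner, C3 bears one hydrogen and the tertiary carbon with the bromine. The product has no formal charges, and its five ring atoms are N8, C2, O4, C3 and O9. As drawn, from left to right, this step is a 1,3-dipolar cycloaddition of a nitrone to a carbonyl group. The transition state is exo, and its reacting atoms form a ring of five atoms.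

How high is the climb to this saddle point? From where is it counted, and how far does the number move with the level of theory and with the surrounding medium? Energies are given in electronic energy at ωB97M-V/def2-TZVP//B3LYP-D3(BJ)/def2-SVP in the gas phase, unless something else is named, and a barrier is counted from the separated molecules. The calculation gives the step a 3.6 kcal/mol barrier in electronic energy above the separated molecules at ωB97M-V/def2-TZVP//B3LYP-D3(BJ)/def2-SVP in the gas phase.

Two partners can also meet before they react, and the same saddle point then carries a 13.0 kcal/mol barrier in electronic energy above the complex of the two partners at ωB97M-V/def2-TZVP//B3LYP-D3(BJ)/def2-SVP in the gas phase. The distance between the two zeros can also be read at the level of the geometries. Counted from the complex of the two partners the barrier in electronic energy at B3LYP-D3(BJ)/def2-SVP in the gas phase is 12.0 kcal/mol higher than counted from the separated molecules. Keep basis-set superposition in mind: with a double-zeta basis, partners that sit close use each other's basis functions, so the complex and the saddle point both come out a few kcal/mol too low relative to the separated molecules.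

What happens when the structures stay and the energy method changes? Keeping the structures of the saddle point and of the minima on both sides as B3LYP-D3(BJ)/def2-SVP gave them, the barrier in electronic energy above the separated molecules in the gas phase is 2.3 kcal/mol at B3LYP-D3(BJ)/def2-SVP, 2.8 kcal/mol at ωB97X-D/def2-SVP, 7.4 kcal/mol at ωB97X-D/def2-TZVP and 3.6 kcal/mol at ωB97M-V/def2-TZVP. Two of these entries can also be read as shifts. Set against B3LYP-D3(BJ)/def2-SVP, ωB97X-D/def2-SVP//B3LYP-D3(BJ)/def2-SVP moves the barrier, counted from the separated molecules, by 0.5 kcal/mol, which counts as about the same, both in electronic energy in the gas phase. Next, set against B3LYP-D3(BJ)/def2-SVP, ωB97X-D/def2-TZVP//B3LYP-D3(BJ)/def2-SVP raises the barrier, counted from the separated molecules, by 5.1 kcal/mol, both in electronic energy in the gas phase.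

What does a continuum medium do to the barrier? Going from the gas phase to a conductor-like polarizable continuum model of acetonitrile at B3LYP-D3(BJ)/def2-SVP, in electronic energy, raises the barrier, counted from the separated molecules, by 2.5 kcal/mol. In the second model of that medium, going from the gas phase to the SMD (solvation model based on density) continuum model of acetonitrile at B3LYP-D3(BJ)/def2-SVP, in electronic energy, raises the barrier, counted from the separated molecules, by 1.8 kcal/mol. A second solvent completes the series. Going from the gas phase to a conductor-like polarizable continuum model of toluene at B3LYP-D3(BJ)/def2-SVP, in electronic energy, raises the barrier, counted from the separated molecules, by 1.3 kcal/mol. Its other model adds one more entry: going from the gas phase to the SMD (solvation model based on density) continuum model of toluene at B3LYP-D3(BJ)/def2-SVP, in electronic energy, raises the barrier, counted from the separated molecules, by 1.5 kcal/mol.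

Where does the path lead once the ring has closed? The step has a reaction energy of -13.0 kcal/mol in electronic energy between the minima at the two ends of the path at ωB97M-V/def2-TZVP//B3LYP-D3(BJ)/def2-SVP in the gas phase. The path shows a reaction energy of -6.5 kcal/mol in electronic energy between the minima at the two ends of the path at B3LYP-D3(BJ)/def2-SVP in the gas phase.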